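`C/C(c1cccnc1)=[C:6]1/[CH2:7][C:8](=O)[O:5]1`

What has to be made and broken among O5, C6, C7 and C8 in `C/C(c1cccnc1)=[C:6]1/[CH2:7][C:8](=O)[O:5]1>>CC(c1cccnc1)=[C:6]=[CH2:7].O=[C:8]=[O:5]`?

As drawn, from left to right, this step is a loss of carbon dioxide from a 4-alkylidene beta-lactone to an allene.

Two bonds break, C7-C8 and O5-C6, and both belong to the four-membered ring of the reactant, `C/C(=[C:6]1/[CH2:7][C:8](=O)[O:5]1)c1cccnc1`. These two bonds share no atom and are opposite edges of the ring, so it parts into two fragments: C6 with C7, and C8 with O5. No new bond joins atoms that were apart in the reactant. The change on the product side lies within those two fragments. C7-C6, a single bond in the ring, rises to a double bond. C8-O5, also a single bond in the ring, rises to a double bond.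

The substituent at C6 is a double bond out of the ring, to a carbon bearing a methyl group and a pyridine ring, joined meta to that ring's nitrogen. C7 is a methylene group with two hydrogens. C8 carries the carbonyl oxygen, and O5 is the ring oxygen of the ester link.

Two molecules stand on the product side. One, `[CH2:7]=[C:6]=C(C)c1cccnc1`, is the allene: C6 is its central carbon and C7 its methylene end. The other, `O=[C:8]=[O:5]`, is carbon dioxide: C8 is its central carbon, double-bonded to O5 and to the former carbonyl oxygen.

The class is one in which one molecule becomes two; the geometries, the harmonic frequencies and the energies all come from one level, B3LYP-D3(BJ)/def2-SVP in the gas phase; the two reaction energies told here are taken between the separate, relaxed molecules of the two sides, as the product side's energy less the reactant side's. This step's reaction energy is 0.4 kcal/mol in electronic energy and -2.6 kcal/mol with zero-point energy: a correction of -3.0 kcal/mol. Zero-point energy is what vibrations hold even at absolute zero; one molecule ends as two, so some vibrations have turned into free motion, and the product side holds less zero-point energy. Whatever the class, over 8,144 computed steps in which one molecule becomes two, the largest with 24 non-hydrogen atoms, the correction has a median of -3.8 kcal/mol, and four in five lie between -5.0 kcal/mol and -2.4 kcal/mol; where no class is known, take 3.8 kcal/mol off the electronic reaction energy and keep a margin of 1.4 kcal/mol. Counting this class alone, 60 steps give a median correction of -3.1 kcal/mol, four in five between -3.3 kcal/mol and -2.9 kcal/mol; the step told here stands inside that range. On a further step of the class the estimate of the reaction energy with zero-point energy is its electronic reaction energy less 3.1 kcal/mol, give or take 0.2 kcal/mol, that range's farthest reach from its median; both margins are on the correction between the two kinds of energy, neither on the level's own error. Here the rule by the count of molecules yields -3.4 kcal/mol and the calculation -2.6 kcal/mol: a gap of 0.8 kcal/mol, inside that rule's margin of 1.4 kcal/mol. The class's rule on this step: 0.4 kcal/mol less 3.1 kcal/mol gives -2.7 kcal/mol, 0.1 kcal/mol from the computed -2.6 kcal/mol, inside the class's margin of 0.2 kcal/mol; of the two the class's rule lands nearer.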